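How high is the barrier for `[C@@H](O)(CNC(=O)/C=C/c1ccccc1)c1c(OC)[c:9]([cH:8][cH:4]c1)OC.[CH3:2]>>C1([C@@H](CNC(/C=C/c2ccccc2)=O)O)C(=[C:9]([C@H:8]([CH3:2])[CH:4]C=1)OC)OC`, and how long is the forming bond at the transition state?

Seeing only these structures, the forecaster thought that the methyl radical would be close to neutral in polarity, so that the electron-rich ring would gain little acceleration. It reasoned that the loss of the aromatic ring would offset much of the gain from the new sigma bond. The methoxy group on C9 and the alkyl group para to C8 should each add only mild stabilisation. The forecaster expected the remote cinnamamide portion to play essentially no part. It also expected an entropy cost for joining two separate species, and it thought that the flexible substrate would offset part of that cost. The forecaster judged that the step would be exothermic in enthalpy though not strongly, and that the transition state would be somewhat early. It expected the forming bond to remain long. The forecaster pictured the methyl carbon only beginning to pyramidalise.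

Now let us read the drawing together, slowly. The carbon of the methyl radical is C2, the ring carbon it meets is C8, and C8-C2 forms. C8 carries a hydrogen and is bonded to C4 and C9. C9 bears a methoxy group. In the product as drawn, the unpaired electron is written on C4, and C8 carries the new methyl group.

In kind, the step is an addition of a small carbon radical to a carbon of a six-membered aromatic ring.

With that clear, we can turn to the energies: values are gas-phase free energy (low modes treated after Grimme, at 298 K and 1 atm), measured from the separated molecules.

OrbMol v2 (a neural network potential) provided the structures and energies.

For this addition, the calculation yields a barrier of 20.5 kcal/mol. The barrier is that of one initial conformer.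

The blind forecast of 17.0 kcal/mol for the barrier proved 3.5 kcal/mol too low.

The two sides of the reaction are separated by a -2.0 kcal/mol reaction energy between the separate, relaxed molecules of the two sides.

Next, look at the ring around C8. In the product as drawn, C8-C4 and C9-C8 each drop to a single bond. On the one side of C8, the optimised structures show C8-C4 at 1.39 Å at the path's start, C8-C4 at 1.41 Å at the saddle and C8-C4 at 1.50 Å at the end of the path. On the other side, they show C9-C8 at 1.39 Å at the path's start, C9-C8 at 1.42 Å at the saddle point and C9-C8 at 1.50 Å at the end of the path.

Now the new bond, which is what you asked about. The computed structures have a C8-C2 separation of 1.54 Å at the path's product end and C8-C2 at 2.17 Å at the saddle.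

The forecast of 2.28 Å for C8-C2 lay 0.11 Å too long. The potential was fitted to ωB97M-V in def2-TZVPD. The energy of the separated reactants was raised by four tenths of a kcal/mol, a shift fitted to DFT on steps of this kind.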